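Question: how does `O=COCCC(=O)c1ccccc1` split into `O=CO` and `C=CC(=O)c1ccccc1`, what does the transition state look like, and how high is the barrier?

A forecaster was shown the structures, the list of bonds that change, and the method and medium to be used. No energy, no length and no bond order was available to it. The labelled reaction is `O=C(c1ccccc1)[CH2:7][CH2:2][O:9][CH:5]=[O:8]>>[OH:8][CH:5]=[O:9].O=C(c1ccccc1)[CH:7]=[CH2:2]`. Reading it as drawn, the formyl oxygen O8 takes up the hydrogen H7 from C7. The bond H7-O8 forms, H7-C7 breaks, and C2-O9 breaks. C7-C2 rises to a double bond. Within the departing formate unit, O9-C5 rises to a double bond and C5-O8 drops to a single bond. The atoms H7, C7, C2, O9, C5 and O8 are joined in a closed loop once the hydrogen is shared, so the reacting atoms make up a ring of six at the transition state. C7 also bears the benzoyl group, and H7 is therefore a hydrogen next to a ketone.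

The forecaster reasoned that the ketone on C7 would decide the matter. It reasoned that negative charge developing on C7 during the transfer of H7 should spread into the carbonyl group and the phenyl ring (mistakenly in the case of the phenyl, which is cross-conjugated and cannot take that charge by resonance). The forecaster expected this to bring the barrier below that of a plain alkyl formate, and it expected the conjugation of the new double bond with the ketone to help as well. It thought that O8 would be a slightly weaker base than the corresponding oxygen of an acetate, but it judged that this should count for less than the ketone. For the geometry the forecaster pictured the hydrogen roughly midway between its two heavy neighbours, and it expected C2-O9 to be clearly stretched. On the position of the saddle point, the forecaster argued that bond breaking would be advanced while the double bond between the carbons would still be forming, and it concluded that the transition state should be central.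

Now the calculation, beginning with geometry. In the starting ester the optimised structure has H7-C7 at 1.10 Å at the reactant end of the path and C2-O9 at 1.44 Å. At the saddle point the hydrogen is found with H7-C7 at 1.49 Å at the transition state and H7-O8 at 1.15 Å. That puts it nearer to O8 than the roughly midway position that the forecaster pictured. On the new bond to oxygen: the forecast of 1.30 Å for H7-O8 was 0.15 Å too long, which counts as a hit. For reference, the finished acid has H7-O8 at 0.99 Å at the product end of the path. The bond to the leaving oxygen comes next, and the computed structure shows C2-O9 at 1.78 Å at the transition state. The forecast of 2.05 Å for C2-O9 was 0.27 Å too long. The ketone carbonyl group is s-cis to the forming C7-C2 double bond, and the ring of six has an angle H7-C7-C2-O9 of 6° at the transition state.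

How far has each bond come? A word on definitions: the charges are IAO charges and the bond orders are of Wiberg's kind, in the IAO basis, at B3LYP-D3(BJ)/def2-SVP. For the hydrogen, H7-O8 has covered 68% of the way to its product bond order at the transition state, and H7-C7 has covered 66% of the way to its product bond order. For the leaving group, C2-O9 has covered 43% of the way to its product bond order. The remaining ring bonds appear as C7-C2 with a bond order of 1.25, O9-C5 with a bond order of 1.49 and C5-O8 with a bond order of 1.43. As for the course of the path, along the path the bonds change in one stage. Averaged over the ring, the three forming and breaking bonds have made 59% of their change in bond order on average at the transition state. Regarding where the saddle point lies, the blind forecast that the transition state would be central holds: the saddle point is central.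

The charges on the two atoms of the breaking bond to hydrogen can be followed too. H7 goes from H7 with a charge of 0.15 e at the reactant end of the path to H7 with a charge of 0.31 e at the transition state. C7 goes from C7 with a charge of -0.30 e at the reactant end of the path to C7 with a charge of -0.41 e at the transition state.

Finally the energies, for which a convention is needed: what follows is electronic energy with zero-point energy at PBE0-D3(BJ)/def2-TZVP on geometries from B3LYP-D3(BJ)/def2-SVP in the gas phase wherever nothing else is named, with each barrier counted from the minimum at the reactant end of the path. Between the two ends, the calculation finds a reaction energy of 6.8 kcal/mol in electronic energy with zero-point energy between the minima at the two ends of the path at PBE0-D3(BJ)/def2-TZVP//B3LYP-D3(BJ)/def2-SVP in the gas phase. The climb to the saddle point comes out as a barrier in electronic energy with zero-point energy above the minimum at the reactant end of the path at PBE0-D3(BJ)/def2-TZVP//B3LYP-D3(BJ)/def2-SVP in the gas phase that comes to 36.7 kcal/mol. With that number in hand, the blind forecast of 36.0 kcal/mol for the barrier in electronic energy with zero-point energy above the minimum at the reactant end of the path at PBE0-D3(BJ)/def2-TZVP//B3LYP-D3(BJ)/def2-SVP in the gas phase was 0.7 kcal/mol too low, which counts as a hit.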